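Start with what the drawings settle. In `Cl[c:3]1[cH:8][cH:4][cH:5]o1` the chlorine sits on C3, a ring carbon bonded to the ring oxygen, and C5, the other carbon bonded to that oxygen, carries a hydrogen. The ring holds four carbons and one oxygen. In `[CH2:1]=[CH:2]C(=O)NC` the amide group stands on C2, and C1 is the methylene end of the double bond. What has to be known first is which carbons can join, and two pairings are open. The meta pairing is drawn in `Cl[c:3]1o[cH:5][cH:4][cH:8]1.CNC(=O)[CH:2]=[CH2:1]>>CNC(=O)[C@@H:2]1[C@H:5]2O[C@:3](Cl)([CH:8]=[CH:4]2)[CH2:1]1`: here C3-C1 and C5-C2 form. The ortho pairing is drawn in `Cl[c:3]1o[cH:5][cH:4][cH:8]1.CNC(=O)[CH:2]=[CH2:1]>>CNC(=O)[C@@H:2]1[C@@:3]2(Cl)O[C@H:5]([CH:4]=[CH:8]2)[CH2:1]1`: here C3-C2 and C5-C1 form. Either way C1-C2 drops to a single bond and C8-C4 rises to a double bond. Each pairing goes by two names, endo and exo, which makes four paths: endo meta, endo ortho, exo meta and exo ortho. In each of them the reacting atoms form a ring of six atoms at the transition state.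

What can be said of these four before any energy is known? The forecaster reasoned that the amide carbonyl would pull electron density out of the alkene and leave C1 the more reactive end. It reasoned that the chlorine on C3 would feed a lone pair into the ring and enrich C5. The forecaster judged that C5 to C1, the ortho pairing, would be the best electronic match, and that the meta paths would suffer from poorer orbital matching. The forecaster argued that the endo arrangement would give a stabilizing overlap between the carbonyl and the ring, and that this overlap would tip the balance toward endo by a small margin. The forecaster expected that the barriers would rise from the endo ortho path through the exo ortho path and the endo meta path to the exo meta path.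

What follows is electronic energy at ωB97M-V/def2-TZVP on geometries from B3LYP-D3(BJ)/def2-SVP in the gas phase wherever nothing else is named, with each barrier counted from the separated molecules. On the four barriers: the blind forecast that the barriers would rise in the order the endo ortho path, the exo ortho path, the endo meta path and the exo meta path does not hold: in rising order of the barrier in electronic energy above the separated molecules at ωB97M-V/def2-TZVP//B3LYP-D3(BJ)/def2-SVP in the gas phase: the endo ortho path, 16.3 kcal/mol; the endo meta path, 17.6 kcal/mol; the exo ortho path, 19.3 kcal/mol, and the exo meta path, 19.8 kcal/mol, about the same.

Next come the transition states themselves. By bond order is meant the Wiberg bond order in the IAO basis, at B3LYP-D3(BJ)/def2-SVP. What has to be known at each saddle point is how long the two new bonds are and how far each has changed. C3-C1 at the transition state of the endo meta path, 2.01 Å, is shorter than C5-C2, 2.27 Å. C3-C1 has made 51% of its change in bond order at the transition state of the endo meta path, and C5-C2 has made 37% of its change in bond order.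

Does the ortho pairing of the same shape look any different? C3-C2 at the transition state of the endo ortho path, 2.26 Å, is longer than C5-C1, 2.01 Å. C3-C2 has made 35% of its change in bond order at the transition state of the endo ortho path, and C5-C1 has made 51% of its change in bond order.

And the two exo paths? C5-C2 at the transition state of the exo meta path, 2.26 Å, is longer than C3-C1, 2.01 Å. C3-C1 has made 51% of its change in bond order at the transition state of the exo meta path, and C5-C2 has made 38% of its change in bond order.

The last structure to inspect is the exo ortho one. C5-C1 at the transition state of the exo ortho path, 1.99 Å, is shorter than C3-C2, 2.33 Å. C3-C2 has made 34% of its change in bond order at the transition state of the exo ortho path, and C5-C1 has made 53% of its change in bond order. Reading those two bonds side by side, at the transition state of the exo ortho path, C5-C1 is further along than C3-C2.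

Where on the way from reactants to product do these saddle points stand? The transition state is central in all four paths.

What of the products, once both rings have closed? The endo meta path comes to a reaction energy on the endo meta path of -17.9 kcal/mol in electronic energy between the separate, relaxed molecules of the two sides at ωB97M-V/def2-TZVP//B3LYP-D3(BJ)/def2-SVP in the gas phase. The endo ortho path comes to a reaction energy on the endo ortho path of -19.3 kcal/mol in electronic energy between the separate, relaxed molecules of the two sides at ωB97M-V/def2-TZVP//B3LYP-D3(BJ)/def2-SVP in the gas phase. For the exo meta path the calculation has a reaction energy on the exo meta path of -19.7 kcal/mol in electronic energy between the separate, relaxed molecules of the two sides at ωB97M-V/def2-TZVP//B3LYP-D3(BJ)/def2-SVP in the gas phase. The exo ortho path shows a reaction energy on the exo ortho path of -18.8 kcal/mol in electronic energy between the separate, relaxed molecules of the two sides at ωB97M-V/def2-TZVP//B3LYP-D3(BJ)/def2-SVP in the gas phase.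

One question remains: how do paths that share a name compare at the saddle point? Between the two ortho paths, the barrier in electronic energy above the separated molecules at ωB97M-V/def2-TZVP//B3LYP-D3(BJ)/def2-SVP in the gas phase of the endo ortho path lies 3.0 kcal/mol below that of the exo ortho path. And between the two endo paths, the endo ortho path is favoured over the endo meta path, of the paths computed. In numbers, the barrier in electronic energy above the separated molecules at ωB97M-V/def2-TZVP//B3LYP-D3(BJ)/def2-SVP in the gas phase of the endo meta path lies 1.3 kcal/mol above that of the endo ortho path.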